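`C[Si](C)(C)O[C:4]([O:1][CH2:5][C:3]#[CH:8])=[CH2:9]`

Take the bonds to make and break, C9-C8 and O1-C5, on the reaction as drawn: `C[Si](C)(C)O[C:4]([O:1][CH2:5][C:3]#[CH:8])=[CH2:9]>>C[Si](C)(C)O[C:4](=[O:1])[CH2:9][CH:8]=[C:3]=[CH2:5]`. The step drawn here, read from left to right, is a propargyl Claisen-type [3,3]-sigmatropic rearrangement to an allene. The starting molecule is an open chain built around C4. This carbon carries three things: a double bond to the methylene carbon C9, the oxygen O1, and a second oxygen that holds a trimethylsilyl group. O1 links C4 to C5, a methylene carbon with two hydrogens. C5 is bonded to C3, which bears no hydrogen, and C3 is joined by a triple bond to C8, the terminal alkyne carbon with its one hydrogen. The two ends of the reacting stretch are the methylene end C9 and the alkyne end C8, and these are the carbons that become bonded. C9-C8 forms as a new carbon-carbon bond, and O1-C5 breaks. C4-O1 rises to a double bond, and C9-C4 drops to a single bond. At the other end of the stretch, C5-C3 rises to a double bond, while C3-C8 goes from a triple to a double bond. No bond at the silyl oxygen changes between the two drawings. At the saddle point the reacting atoms O1, C5, C3, C8, C9 and C4 form a ring of six atoms. The product is a trimethylsilyl ester: C4 is a carbonyl carbon, C9 is a methylene carbon between C4 and C8, and C8, C3 and C5 make up an allene with a terminal methylene at C5. Geometries from B3LYP-D3(BJ)/def2-SVP; on them electronic energies in the gas phase, barriers from the reactant at its lowest located minimum. -1.2 kcal/mol: by so much this step's barrier moves from M06-2X/def2-TZVP, 27.2 kcal/mol, to ωB97M-V/def2-TZVP, 26.0 kcal/mol. In its class, 112 steps computed alike, the same change comes to -1.2 kcal/mol in the median and to between -1.8 kcal/mol and -0.9 kcal/mol in eight of ten: this step lies inside that span. In eight of ten or more of these steps the class's median, added to the barrier at M06-2X/def2-TZVP, gave the barrier at ωB97M-V/def2-TZVP to within 0.6 kcal/mol: on a next step of the class computed alike allow for that much. For this step the sum is 26.0 kcal/mol and the barrier at ωB97M-V/def2-TZVP 26.0 kcal/mol: 0.0 kcal/mol apart, within the allowance; taken as it is, the barrier at M06-2X/def2-TZVP misses that at ωB97M-V/def2-TZVP by 1.2 kcal/mol; this step is one of the 112 steps counted.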